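As drawn, the step is `N#Cc1ccc([C:7]2=[C:2](C(F)(F)F)[CH2:9][N:6]=[N:8][CH2:4]2)cc1>>N#Cc1ccc([C:7]([C:2](C(F)(F)F)=[CH2:9])=[CH2:4])cc1.[N:6]#[N:8]`. The reactant is a six-membered ring with two double bonds, C2-C7 and N8-N6. C7 bears a phenyl ring with a cyano group in the para position, and C2 bears the trifluoromethyl group. Each nitrogen is joined to a methylene carbon: N6 to C9, which sits next to C2, and N8 to C4, which sits next to C7. The two methylene carbons therefore stand beside the substituted carbons, and the substituents stand on atoms that keep their place in the carbon chain. C9-N6 and C4-N8 break. In the drawn product C9-C2 and C7-C4 are double bonds, C2-C7 is a single bond, and N6 and N8 form a separate molecule.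

The step drawn here, read from left to right, is a retro-Diels-Alder loss of dinitrogen from a 3,6-dihydropyridazine to a diene.

The forecaster reasoned that the step would trade two carbon-nitrogen single bonds and the C2-C7 pi bond for one new pi bond in dinitrogen and two new carbon-carbon pi bonds. It expected a downhill reaction, since the nitrogen triple bond should be exceptionally strong. The forecaster inferred that so stable a product would bring an early transition state. The aryl and trifluoromethyl groups were expected to ease the barrier a little through the emerging diene. The forecaster argued that two carbon-nitrogen bonds would still have to lengthen together, and that this should outweigh the easing.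

Turning to the calculation, what follows is electronic energy at ωB97M-V/def2-TZVP on geometries from B3LYP-D3(BJ)/def2-SVP in the gas phase wherever nothing else is named, with each barrier counted from the reactant at its lowest located minimum. The saddle point stands at a barrier in electronic energy above the reactant at its lowest located minimum at ωB97M-V/def2-TZVP//B3LYP-D3(BJ)/def2-SVP in the gas phase that comes to 12.6 kcal/mol. The blind forecast of 33.0 kcal/mol for the barrier in electronic energy above the reactant at its lowest located minimum at ωB97M-V/def2-TZVP//B3LYP-D3(BJ)/def2-SVP in the gas phase was 20.4 kcal/mol too high.

Zero-point energy is the vibrational energy that a molecule retains even in its lowest vibrational state. Counting it leaves a barrier in electronic energy with zero-point energy above the reactant at its lowest located minimum at ωB97M-V/def2-TZVP//B3LYP-D3(BJ)/def2-SVP in the gas phase that comes to 10.7 kcal/mol. Next in the sequence comes a barrier in enthalpy above the reactant at its lowest located minimum at ωB97M-V/def2-TZVP//B3LYP-D3(BJ)/def2-SVP in the gas phase that comes to 10.9 kcal/mol. The calculation then arrives at a barrier in free energy (harmonic, 1 atm) above the reactant at its lowest located minimum at ωB97M-V/def2-TZVP//B3LYP-D3(BJ)/def2-SVP in the gas phase that comes to 10.5 kcal/mol. The low modes enter with a barrier in free energy (low modes after Grimme, 1 atm) above the reactant at its lowest located minimum at ωB97M-V/def2-TZVP//B3LYP-D3(BJ)/def2-SVP in the gas phase that comes to 10.6 kcal/mol. The standard state comes last, with a barrier in free energy (harmonic, 1 M) above the reactant at its lowest located minimum at ωB97M-V/def2-TZVP//B3LYP-D3(BJ)/def2-SVP in the gas phase that comes to 10.5 kcal/mol and a barrier in free energy (low modes after Grimme, 1 M) above the reactant at its lowest located minimum at ωB97M-V/def2-TZVP//B3LYP-D3(BJ)/def2-SVP in the gas phase that comes to 10.6 kcal/mol.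

The same sequence can also be followed as a series of shifts on the method that produced the geometries. Going from electronic energy to electronic energy with zero-point energy at B3LYP-D3(BJ)/def2-SVP in the gas phase lowers the barrier, counted from the reactant at its lowest located minimum, by 1.9 kcal/mol. Going from electronic energy to enthalpy at B3LYP-D3(BJ)/def2-SVP in the gas phase lowers the barrier, counted from the reactant at its lowest located minimum, by 1.7 kcal/mol. Going from electronic energy to free energy (harmonic, 1 atm) at B3LYP-D3(BJ)/def2-SVP in the gas phase lowers the barrier, counted from the reactant at its lowest located minimum, by 2.1 kcal/mol. Going from electronic energy to free energy (low modes after Grimme, 1 atm) at B3LYP-D3(BJ)/def2-SVP in the gas phase lowers the barrier, counted from the reactant at its lowest located minimum, by 2.0 kcal/mol.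

The kind of energy now stays fixed while the method changes. Side by side, on the geometries optimised at B3LYP-D3(BJ)/def2-SVP, the saddle point's and those of the minima on both sides, the barrier in electronic energy above the reactant at its lowest located minimum in the gas phase comes to 10.3 kcal/mol at B3LYP-D3(BJ)/def2-SVP, 9.9 kcal/mol at B3LYP/6-31G(d), 8.5 kcal/mol at B3LYP-D3(BJ)/def2-TZVP and 12.6 kcal/mol at ωB97M-V/def2-TZVP. Taking one comparison, set against B3LYP-D3(BJ)/def2-SVP, B3LYP-D3(BJ)/def2-TZVP//B3LYP-D3(BJ)/def2-SVP lowers the barrier, counted from the reactant at its lowest located minimum, by 1.8 kcal/mol, both in electronic energy in the gas phase. In a second comparison, set against B3LYP-D3(BJ)/def2-SVP, B3LYP/6-31G(d)//B3LYP-D3(BJ)/def2-SVP moves the barrier, counted from the reactant at its lowest located minimum, by 0.4 kcal/mol, which counts as about the same, both in electronic energy in the gas phase.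

The path ends with a -37.5 kcal/mol reaction energy in electronic energy between the minima at the two ends of the path at ωB97M-V/def2-TZVP//B3LYP-D3(BJ)/def2-SVP in the gas phase. The geometries' own method gives a -31.9 kcal/mol reaction energy in electronic energy between the minima at the two ends of the path at B3LYP-D3(BJ)/def2-SVP in the gas phase. The separated species show a -36.3 kcal/mol reaction energy in electronic energy between the separate, relaxed molecules of the two sides at ωB97M-V/def2-TZVP//B3LYP-D3(BJ)/def2-SVP in the gas phase. The blind forecast of -45.0 kcal/mol for the reaction energy in electronic energy between the separate, relaxed molecules of the two sides at ωB97M-V/def2-TZVP//B3LYP-D3(BJ)/def2-SVP in the gas phase was 8.7 kcal/mol too low.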